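The question is how the exo and the endo path compare, in their barriers and at their transition states, when `C=CC=C` adds to `CC(=O)/C=C/Cl`.

Start with the structures as drawn. In the diene `[CH2:1]=[CH:6][CH:7]=[CH2:5]`, C1 and C5 are the two methylene ends, while C6 and C7 are the inner carbons, each with one hydrogen. The diene carries no substituent at all. In the partner `CC(=O)/[CH:3]=[CH:9]/Cl`, C3 bears an acetyl group and C9 bears a chlorine, and these two groups stand trans across the C3-C9 double bond. Each of these two carbons keeps one hydrogen.

The bonds to be made can be read off from these ends. C1-C3 forms and C5-C9 forms. C3-C9 drops to a single bond, as do C1-C6 and C7-C5, and C6-C7 rises to a double bond. The ring as drawn in the product runs C3, C1, C6, C7, C5, C9, and it has six members, with the acetyl group and the chlorine on neighbouring ring atoms. The fork lies in the exo or endo approach, not in the product: as drawn, the exo path leads to `CC(=O)[C@H]1CC=CC[C@@H]1Cl` and the endo path leads to `CC(=O)[C@@H]1CC=CC[C@H]1Cl`, but these are mirror images, and each path gives both. On each path the reacting atoms form a ring of six atoms at the transition state, and the diene is s-cis.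

From the structures alone one would look to the two groups on C3 and C9 for a difference between the paths. The forecaster reasoned that the trans groups would have to take opposite roles in any such approach. It reasoned that on the endo path the acetyl carbonyl would lie near C6 and C7 and could stabilise the transition state there. It thought that a chlorine would offer weaker interactions of this kind and that its lone pairs would tend to repel. It judged that the electronic preference would decide the matter. The forecaster expected that the endo path would have the lower barrier.

Energies are given in electronic energy at ωB97M-V/def2-TZVP//B3LYP-D3(BJ)/def2-SVP in the gas phase, unless something else is named, and a barrier is counted from the separated molecules. The blind forecast that the endo path would have the lower barrier does not hold: the barrier in electronic energy above the separated molecules at ωB97M-V/def2-TZVP//B3LYP-D3(BJ)/def2-SVP in the gas phase on the endo path, 17.3 kcal/mol, and that on the exo path, 17.9 kcal/mol, are about the same.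

Now the transition states themselves. By bond order is meant the Wiberg bond order in the IAO basis, at B3LYP-D3(BJ)/def2-SVP. On the position along the path, the transition state is early in both paths. The next thing to ask is where the two forming bonds stand on each path. The two paths are about the same in the mean share of their change in bond order that the two forming bonds have made, the share of its change in bond order that C1-C3 has made, the share of its change in bond order that C5-C9 has made and the synchronicity, all at the transition state. Taking the endo path on its own, at the endo transition state, C1-C3 is less advanced than C5-C9.

Both paths end in the same racemic product, and the reaction energy in electronic energy between the separate, relaxed molecules of the two sides at ωB97M-V/def2-TZVP//B3LYP-D3(BJ)/def2-SVP in the gas phase on the endo path, -48.4 kcal/mol, and that on the exo path, -48.4 kcal/mol, are about the same.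

Back to the barriers, set directly side by side. The barrier in electronic energy above the separated molecules at ωB97M-V/def2-TZVP//B3LYP-D3(BJ)/def2-SVP in the gas phase of the exo path and that of the endo path lie 0.6 kcal/mol apart, which counts as about the same. On the choice between the paths, the endo path and the exo path lie too close to name a winner. A second pair of barriers comes from the level of the geometries: the barrier in electronic energy above the separated molecules at B3LYP-D3(BJ)/def2-SVP in the gas phase on the endo path, 10.9 kcal/mol, and that on the exo path, 11.6 kcal/mol, are about the same.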